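`[H]/N=[C:1](/N)[CH2:8][CH:7](O)[NH2:5]`

C1-N5 forms, C8-C1 breaks and C7-N5 breaks in the reaction `[H]/N=[C:1](/N)[CH2:8][CH:7](O)[NH2:5]>>O[CH:7]=[CH2:8].N=[C:1](N)[NH2:5]`. The steps of one class all share one pattern of changing bonds between the same elements; in this step a carbon-nitrogen bond forms, a carbon-carbon bond breaks, a carbon-nitrogen bond breaks and a carbon-carbon single bond becomes a double bond; the members are steps that start from one molecule, taken from two public data sets and computed anew. Of a structure only the changing bonds, and which of them have an atom in common, decide on membership; 10 non-hydrogen atoms is the largest member's size.

What is the starting molecule? It is an open-chain amidine. C1 carries an imine nitrogen with its hydrogen, an amino group and the methylene carbon C8. C8 links C1 to C7, and C7 carries a hydroxyl group, one hydrogen and the amino nitrogen N5. The nitrogen that changes its carbon partner is therefore attached to the far end of the chain from C1, with C8 lying between them.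

What comes out of the step? The single chain gives two molecules, ethenol, `[CH2:8]=[CH:7]O`, and guanidine, `N=[C:1](N)[NH2:5]`. In the ethenol, C7-C8 rises to a double bond; C7 now bears the hydroxyl group and one hydrogen, and C8 is a methylene end. In the guanidine, C1 now bears three nitrogens, and N5 is the amino group that is new to it.

Which atoms make up the reacting core at the saddle point? C1, N5, C7 and C8 form a ring of four atoms there.

Gas phase, electronic energies, barriers from the minimum at the reactant end of the path; the geometries come from B3LYP-D3(BJ)/def2-SVP. At M06-2X/def2-TZVP this step's barrier is 90.2 kcal/mol, at ωB97M-V/def2-TZVP 89.9 kcal/mol: a move by -0.3 kcal/mol. In its class, 419 steps computed alike, the same change comes to +0.1 kcal/mol in the median and to between -1.2 kcal/mol and +1.2 kcal/mol in eight of ten: this step lies inside that span. A small median move, +0.1 kcal/mol: the allowance is what to mind; what carries over to a next step computed alike is the barrier at M06-2X/def2-TZVP plus the class's median, with an allowance of 1.3 kcal/mol, as an estimate of the barrier at ωB97M-V/def2-TZVP: in the class itself that held for eight of ten or more of the steps. Taken as it is, this step's barrier at M06-2X/def2-TZVP misses the one at ωB97M-V/def2-TZVP by 0.3 kcal/mol; adding the median gives 90.3 kcal/mol and leaves 0.4 kcal/mol: within the allowance; here the barrier at M06-2X/def2-TZVP taken as it is lies nearer than the sum. The 419 steps counted include this step.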